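`COC(=O)C[C:5]#[N+:7][S-:9].c1csc([C:6]#[CH:8])c1`

How much does the barrier of this step depend on the level of theory?

The bonds to make are C5-C8 and S9-C6, as the drawn step shows: `COC(=O)C[C:5]#[N+:7][S-:9].c1csc([C:6]#[CH:8])c1>>COC(=O)C[c:5]1[n:7][s:9][c:6](-c2cccs2)[cH:8]1`. Nothing breaks outright: C5-N7 and C8-C6 are triple bonds on the left and ring bonds on the right. Look at the atoms that meet. C5 carries the methylene group with the methyl ester, and N7 joins it to S9. C8 carries a hydrogen, and C6 carries the thiophene ring. The product holds a new ring of five atoms.

The step drawn here, read from left to right, is a 1,3-dipolar cycloaddition of a nitrile sulfide to an alkyne.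

How high is the saddle point between the two sides, and how far does that number differ from one level to the next? The saddle point and the minima on both sides were optimised at B3LYP-D3(BJ)/def2-SVP, and each other level here is a single point on those geometries. Unless something else is named, an energy here is an electronic energy at B3LYP-D3(BJ)/def2-SVP in the gas phase, and a barrier is counted from the separated molecules. For this step the calculation gives a barrier in electronic energy above the separated molecules at B3LYP-D3(BJ)/def2-SVP in the gas phase that comes to 4.8 kcal/mol. The step as a whole carries a -84.3 kcal/mol reaction energy in electronic energy between the separate, relaxed molecules of the two sides at B3LYP-D3(BJ)/def2-SVP in the gas phase.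

What does the dispersion term contribute? With that term left out, the same geometries show a barrier in electronic energy above the separated molecules at B3LYP/def2-SVP//B3LYP-D3(BJ)/def2-SVP in the gas phase that comes to 12.3 kcal/mol. At B3LYP-D3(BJ)/def2-SVP, in electronic energy, the D3(BJ) dispersion term lowers the barrier, counted from the separated molecules, by 7.6 kcal/mol. The whole step, on those geometries, carries a -76.1 kcal/mol reaction energy in electronic energy between the separate, relaxed molecules of the two sides at B3LYP/def2-SVP//B3LYP-D3(BJ)/def2-SVP in the gas phase.

What comes with a different basis set, the dispersion term still left out? On those geometries the next level yields a barrier in electronic energy above the separated molecules at B3LYP/6-31G(d)//B3LYP-D3(BJ)/def2-SVP in the gas phase that comes to 12.4 kcal/mol. In electronic energy in the gas phase, the change from B3LYP-D3(BJ)/def2-SVP to B3LYP/6-31G(d)//B3LYP-D3(BJ)/def2-SVP raises the barrier, counted from the separated molecules, by 7.6 kcal/mol. For the whole step, it has a -76.8 kcal/mol reaction energy in electronic energy between the separate, relaxed molecules of the two sides at B3LYP/6-31G(d)//B3LYP-D3(BJ)/def2-SVP in the gas phase.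

And with the dispersion term restored and the basis set changed once more? On the same geometries the answer is a barrier in electronic energy above the separated molecules at B3LYP-D3(BJ)/def2-TZVP//B3LYP-D3(BJ)/def2-SVP in the gas phase that comes to 7.7 kcal/mol. In electronic energy in the gas phase, the change from B3LYP-D3(BJ)/def2-SVP to B3LYP-D3(BJ)/def2-TZVP//B3LYP-D3(BJ)/def2-SVP raises the barrier, counted from the separated molecules, by 2.9 kcal/mol. The figure for the whole step is a -81.3 kcal/mol reaction energy in electronic energy between the separate, relaxed molecules of the two sides at B3LYP-D3(BJ)/def2-TZVP//B3LYP-D3(BJ)/def2-SVP in the gas phase.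

One more level brings in a different functional on the same geometries, and there the computed value is a barrier in electronic energy above the separated molecules at ωB97M-V/def2-TZVP//B3LYP-D3(BJ)/def2-SVP in the gas phase that comes to 10.4 kcal/mol. In electronic energy in the gas phase, the change from B3LYP-D3(BJ)/def2-SVP to ωB97M-V/def2-TZVP//B3LYP-D3(BJ)/def2-SVP raises the barrier, counted from the separated molecules, by 5.6 kcal/mol. Over the whole step, those geometries carry a -89.0 kcal/mol reaction energy in electronic energy between the separate, relaxed molecules of the two sides at ωB97M-V/def2-TZVP//B3LYP-D3(BJ)/def2-SVP in the gas phase.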